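`C[C:1](C)([N:9]=[C:6]=O)[C:8](=O)O`

Start with the bonds to be made and broken among C1, C6, C8 and N9, and look at the reaction as drawn: `C[C:1](C)([N:9]=[C:6]=O)[C:8](=O)O>>C[C:1]1(C)[C:6](=O)[N:9]1[C:8](=O)O`. What changes in this step is this: a carbon-carbon bond forms, a carbon-nitrogen bond forms, a carbon-carbon bond breaks and a carbon-nitrogen double bond becomes a single bond; the class of this step holds steps that start from one molecule, taken from a public data set and computed anew, that share one pattern of such changes with it. In the steps of one class the same bonds change and the same ones share an atom; the members have at most 10 non-hydrogen atoms.

What do you have at the start? One open-chain molecule, built around C1. That carbon bears two methyl groups, the carboxylic acid group through C8, and the isocyanate group through N9. Within the isocyanate group, N9 is doubly bonded to C6, and C6 is doubly bonded to its oxygen. C8 bears a carbonyl oxygen and a hydroxyl group. Which bond breaks? C1-C8 breaks, and C1 parts from the acid carbon. Which atom takes C8 up? N9 does: C8-N9 forms. And what becomes the new partner of C1? That is C6: C1-C6 forms, and N9-C6 drops to a single bond. What is new in the product? A three-membered ring of C1, C6 and N9, with C6 as its carbonyl carbon and N9 now bearing the carboxylic acid group. At the saddle point the reacting atoms form a ring of four atoms.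

In this class one molecule passes through the saddle point; level, geometries and harmonic frequencies: B3LYP-D3(BJ)/def2-SVP, gas phase; both barriers count from the minimum at the reactant end of the path. To the electronic barrier is added the change in zero-point energy, the energy that a molecule's vibrations keep even at absolute zero. With zero-point energy the barrier of this step reads 87.2 kcal/mol, in electronic energy 89.5 kcal/mol: they differ by the correction, -2.3 kcal/mol. -2.4 kcal/mol is the median correction over 99 of the class's steps, and -3.3 kcal/mol to -1.5 kcal/mol holds four in five of them; the step told here lies inside that range. The rule to carry over: electronic barrier less 2.4 kcal/mol gives the barrier with zero-point energy, within 0.9 kcal/mol for at least four in five counted steps. What the median correction gives here, 87.1 kcal/mol, misses the computed 87.2 kcal/mol by 0.1 kcal/mol: inside the margin.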